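In `[N-:9]=[N+:1]=[CH:3][C:7](=O)[CH2:2]CC(F)(F)F` the diazo group and the carbonyl group are bonded to each other. C3 carries one hydrogen and the diazo group, in which N1 is bonded to C3 and bears the formal positive charge, and the terminal N9 bears the formal negative charge. C7 is the carbonyl carbon: it bears the oxygen and is bonded to both C3 and C2. C2 is a methylene carbon, and from it the chain runs through one further methylene carbon to the trifluoromethyl group. The whole step is drawn as `O=[C:7]([CH:3]=[N+:1]=[N-:9])[CH2:2]CC(F)(F)F>>[N:9]#[N:1].O=[C:7]=[CH:3][CH2:2]CC(F)(F)F`.

As drawn, from left to right, this step is a Wolff rearrangement.

One neutral molecule stands on the left and two neutral molecules stand on the right. Between the labelled atoms, one bond forms and two break. C2-C7 breaks, which separates the methylene carbon from the carbonyl carbon. C3-N1 breaks as well, which separates the two nitrogens from the carbon chain. N1 and N9 then make up dinitrogen, `[N:9]#[N:1]`: N1-N9 is drawn as a double bond in the reactant and as a triple bond in this product, where both nitrogens are formally neutral. The carbon-oxygen bond at C7 is drawn double on both sides of the arrow. C3 has one hydrogen and C2 has two on both sides as well, and the unlabelled methylene carbon, which bears the trifluoromethyl group, stays bonded to C2 as it was. New in the ketene `O=[C:7]=[CH:3][CH2:2]CC(F)(F)F` are C2-C3, which forms, and C7-C3, which rises to a double bond. C7 now bears the oxygen and C3 as its two neighbours, and C3 bears C7, C2 and its hydrogen.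

B3LYP-D3(BJ)/def2-SVP for energies, geometries and harmonic frequencies alike, an ideal gas at 298.15 K and 1 atm; in this class one molecule passes through the saddle point, and barriers count from the reactant at its lowest located minimum. From electronic to Gibbs free energy a barrier adds three changes: zero-point energy, thermal enthalpy, and entropy times minus the temperature. 44.9 kcal/mol in electronic energy, 40.5 kcal/mol in free energy: a correction of -4.4 kcal/mol. One molecule keeps its translation and nearly all its rotation: the entropy term alone comes to -1.6 kcal/mol. 104 reactions counted for the class: a median correction of -4.9 kcal/mol, four in five between -5.6 kcal/mol and -3.6 kcal/mol; here it lies inside that range. What to try on a further reaction of the class: take off 4.9 kcal/mol, allow a margin of 1.3 kcal/mol; at least four cases in five stayed inside that. Here: 44.9 kcal/mol less 4.9 kcal/mol leaves 40.0 kcal/mol, against 40.5 kcal/mol computed: 0.5 kcal/mol apart, inside the margin.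

How often such an estimate holds was counted on some computed cases of the class; for further cases it may hold less often.

On the same geometries the more reliable ωB97M-V/def2-TZVP gives this step an electronic barrier of 34.8 kcal/mol.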